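Which bonds have to be made and broken in `[BH3-:9][NH3+:7].c1ccc(/[N:4]=[CH:3]/c2ccco2)cc1>>[BH2:9][NH2:7].c1ccc([NH:4][CH2:3]c2ccco2)cc1`, and what can I say of its barrier?

As drawn, from left to right, this step is a transfer of two hydrogens from an amine borane to an imine.

H7-N4 and H9-C3 are the two bonds to be made, H7-N7 and B9-H9 the two to be broken. Take the amine borane on the left. Boron B9 and nitrogen N7 are joined to each other; B9 bears three hydrogens, H9 among them, and a formal negative charge, and N7 bears three hydrogens, H7 among them, and a formal positive charge. The imine has its double bond between C3 and N4. N4 carries a phenyl ring as its other substituent, and C3 carries one hydrogen and a furan ring, bound through the ring carbon next to the ring oxygen. H7 passes from N7 to N4, and H9 passes from B9 to C3. C3-N4 drops to a single bond. On the right, B9 and N7 have two hydrogens each and carry no formal charge. In the second product N4 is an amine nitrogen with one hydrogen, and C3 is a methylene carbon between N4 and the furan ring.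

The barriers told here are electronic energies, all at B3LYP-D3(BJ)/def2-SVP; nothing was optimised in a solvent model: the gas-phase geometries are kept, and the energy in such a model is computed on them as they are; a barrier is counted from the separated molecules. This step has a barrier of 5.8 kcal/mol in the gas phase and one of 11.0 kcal/mol in a conductor-like polarizable continuum model of toluene, a shift of +5.2 kcal/mol with the change of medium. Looking at all 117 counted steps of this class, the median of the shifts is +5.2 kcal/mol, and +3.7 kcal/mol to +6.1 kcal/mol is the span of eight in ten; this step is one of the counted; it lies within that span. For a further step that belongs to this class, the barrier in the conductor-like model of toluene is estimated as the one in the gas phase plus 5.2 kcal/mol; that estimate has a margin of 1.5 kcal/mol, the farthest that the span runs from its median; the margin speaks of the shift alone and leaves open whether the continuum model is right. For the step at hand, 5.8 kcal/mol plus 5.2 kcal/mol gives 11.0 kcal/mol, the very value computed in the conductor-like model of toluene, to the tenth; the barrier in the gas phase, left as it is, lies 5.2 kcal/mol from the value computed in the conductor-like model of toluene.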